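Start at the nitrogen in `C[N@@+:5](c1cccc(F)c1)([CH2:3][C:1]#[CH:9])[O-:4]>>C[N:5](c1cccc(F)c1)[O:4][CH:9]=[C:1]=[CH2:3]`: N5 carries a methyl group, a phenyl ring with fluorine meta to the nitrogen, the oxygen O4 and the methylene carbon C3, and the drawing puts a formal plus charge on N5 and a formal minus charge on O4. Next to C3 stands the alkyne, with C1 triple-bonded to the end carbon C9, which bears one hydrogen. The step drawn here, read from left to right, is a [2,3] shift of propargylamine N-oxides to O-allenyl hydroxylamines. The left-hand molecule, `[CH:9]#[C:1][CH2:3][N@+:5](C)([O-:4])c1cccc(F)c1`, is an amine oxide with four different groups on its nitrogen, drawn with a set handedness at N5. The right-hand molecule, `[CH2:3]=[C:1]=[CH:9][O:4][N:5](C)c1cccc(F)c1`, is a neutral hydroxylamine: N5 has three groups, and O4 stands between N5 and an allene chain. On the product side the new bond is C9-O4, which joins the oxygen to the end carbon of the former alkyne. C3-N5 is gone. C1-C3, a single bond in the reactant, rises to a double bond, and C9-C1, drawn triple in the reactant, is drawn double in the product. The allene chain is C9, C1, C3, with C3 as a methylene end and C9 bearing the oxygen and one hydrogen. The energies are electronic, in the gas phase; by reaction energy is meant the difference between the reactant and the product, each at its lowest located minimum; the two levels differ in how the energy is computed, not in the structures: the geometries are those of B3LYP-D3(BJ)/def2-SVP. For this step the calculation gives a reaction energy of -26.3 kcal/mol at B3LYP-D3(BJ)/def2-SVP and of -21.5 kcal/mol at B3LYP-D3(BJ)/def2-TZVP: a shift of +4.8 kcal/mol. For this class (36 counted steps), shifts run from +4.1 kcal/mol to +6.2 kcal/mol in eight cases of ten, with a median of +4.8 kcal/mol; this step is among those counted and lies inside that span. For a further step of this class, the estimate of the reaction energy at B3LYP-D3(BJ)/def2-TZVP is the value at B3LYP-D3(BJ)/def2-SVP plus 4.8 kcal/mol, give or take 1.4 kcal/mol, that span's farthest reach from its median; it is the shift's spread that the margin measures: how near either level comes to the true value is another matter. On this step -26.3 kcal/mol plus 4.8 kcal/mol gives -21.5 kcal/mol, which is the value computed at B3LYP-D3(BJ)/def2-TZVP to the tenth; without the median shift the two values lie 4.8 kcal/mol apart.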